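What has to happen to the atoms in `COC(OC)[C:1](=[O:2])[SiH3:4]>>COC(OC)[C:1][O:2][SiH3:4]`, and what barrier stands in its way?

Si4-O2 is the bond to be made, and Si4-C1 is the bond to be broken. As drawn, from left to right, this step is a 1,2-shift of silicon from carbon to oxygen in an acylsilane.

Start with the reactant, atom by atom. C1 is a carbonyl carbon: it carries O2 by a double bond, Si4 by a single bond, and, as its third neighbour, a carbon that bears two methoxy groups and one hydrogen. O2 has C1 as its sole neighbour. Si4 is a silicon with three hydrogens on it, and C1 is its one link to the rest of the molecule. The molecule is neutral, and no atom in it carries a formal charge.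

Now the reacting atoms. There are three of them: C1, O2 and Si4. The Si4-C1 bond breaks and the Si4-O2 bond forms, and C1-O2 drops to a single bond. Si4 has four single bonds on both sides of the arrow: three to hydrogen, and one to a heavy atom, C1 on the left and O2 on the right. The carbon with the two methoxy groups takes part in none of these changes, and its hydrogen and both methoxy groups stand on it as drawn on both sides.

The product is `COC([C:1][O:2][SiH3:4])OC`. In it, O2 bears C1 and Si4, and C1 bears two substituents, O2 and the carbon with the two methoxy groups: as drawn, C1 is a carbene centre.

Both barriers are electronic energies in the gas phase, counted from the reactant at its lowest located minimum, on geometries from B3LYP-D3(BJ)/def2-SVP. -4.2 kcal/mol: by so much this step's barrier moves from B3LYP-D3(BJ)/def2-SVP, 42.1 kcal/mol, to B3LYP-D3(BJ)/def2-TZVP, 37.9 kcal/mol. Its class, 81 steps computed alike, has a median of -3.6 kcal/mol for that change, with eight of ten from -4.1 kcal/mol to -3.2 kcal/mol: this step lies under the lower end of that span. What to allow for on a next step of this class computed alike: 0.5 kcal/mol around the barrier at B3LYP-D3(BJ)/def2-SVP with the class's median added, as in eight of ten or more of these steps. For this step the sum is 38.5 kcal/mol and the barrier at B3LYP-D3(BJ)/def2-TZVP 37.9 kcal/mol: 0.6 kcal/mol apart, outside the allowance; taken as it is, the barrier at B3LYP-D3(BJ)/def2-SVP misses that at B3LYP-D3(BJ)/def2-TZVP by 4.2 kcal/mol; this step is itself among the 81 steps counted.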